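We begin at the reactant end of the path, with the two molecules side by side on the board: `c1cc([C:4](c2ccncc2)=[O+:9][O-:6])ccn1.C[OH:8]>>C[O:8][C:4](c1ccncc1)(c1ccncc1)[O:9][OH:6]`. On the left stands the carbonyl oxide. C4 carries two pyridine rings, each joined through the ring carbon opposite its nitrogen, and a double bond to O9. O9 bears the formal positive charge and a single bond to O6, and O6 bears the formal negative charge. Each ring holds six atoms, one of them nitrogen. Beside the carbonyl oxide stands methanol, whose O8 carries a methyl group and H8.

Reading across the arrow, we see what the drawing demands. C4-O8 is a new bond, O6-H8 is a new bond, and O8-H8 breaks. C4-O9 drops to a single bond. H8 changes partner: it starts on O8 and finishes on O6. C4 starts with three neighbours and finishes with four, the two rings, O8 and O9. The formal charges are gone on the right.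

The step drawn here, read from left to right, is an addition of the O-H bond of a single water or alcohol molecule across a carbonyl oxide, computed in the gas phase.

Two matters stay open for us: where on the way the transition state lies, and how the changing bonds keep time with one another.

Two conventions come next. Barriers are counted from the complex of the two partners; unless something else is named they are given in electronic energy, in the gas phase, at B3LYP-D3(BJ)/def2-SVP. Bond orders are Wiberg bond orders in the IAO basis and charges are IAO charges.

We put our fingers on C4, O8, O6 and H8: 2% into the stretch of the path in which the bonds change, the electronic energy at B3LYP-D3(BJ)/def2-SVP in the gas phase stands at 3.5 kcal/mol above the complex of the two partners; C4-O8 is 2.35 Å long (bond order 0.10), O6-H8 is 1.75 Å long (0.13), O8-H8 is 1.00 Å long (0.74).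

Where on the way does the transition state lie? The transition state comes at 35% of the stretch of the path in which the bonds change. The climb to it comes out as a 6.5 kcal/mol barrier at B3LYP-D3(BJ)/def2-SVP in the gas phase, in electronic energy, above the complex of the two partners. Beside that number stands a 5.5 kcal/mol barrier at ωB97M-V/def2-TZVP//B3LYP-D3(BJ)/def2-SVP in the gas phase, in electronic energy, above the complex of the two partners.

How far have the bonds come by that saddle point, measured by bond order? The three forming and breaking bonds have made 31% of their change in bond order at the transition state, on average: by that measure (under 40% early, over 60% late) it is early; where it lies on the way, in per cent of the stretch, is another measure. And how do the three bonds stand against each other there? C4-O8, O6-H8 and O8-H8 are about equally far along at the transition state.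

Do O6-H8 and O8-H8 change one after the other, or as a pair? Along the path O6-H8 and O8-H8 change together. In the calculation, the path has a single stage.

On the other side of the saddle point we return to C4-O8, O6-H8 and O8-H8: 99% into the stretch of the path in which the bonds change, the electronic energy at B3LYP-D3(BJ)/def2-SVP in the gas phase stands at 23.9 kcal/mol below the complex of the two partners; C4-O8 is 1.44 Å long (bond order 0.91), O6-H8 is 0.98 Å long (0.80), O8-H8 is 1.85 Å long (0.07). From the point at 99% of that stretch the energy has 5.6 kcal/mol yet to fall to the minimum at the product end of the path. Over the whole path the calculation gives a -29.5 kcal/mol reaction energy at B3LYP-D3(BJ)/def2-SVP in the gas phase, in electronic energy, between the minima at the two ends of the path. This step's reaction energy is better taken from ωB97M-V/def2-TZVP, which on the same geometries gives -36.6 kcal/mol.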